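Student: How close can someone come to the transition state of `CC[O:1][CH2:8][CH:5]1C[CH2:2]1>>CC[O:1][CH:5]1C[CH2:2][CH2:8]1` from the structures alone?

Tutor: Let us begin with what the forecaster could see, and what it could not. The forecaster could see the drawn structures, the list of bonds that change, the level of theory and the medium. It could see no number of the calculation. You stand in the same place now, so read the structures with me. The reactant `CC[O:1][CH2:8][CH:5]1C[CH2:2]1` has a three-membered ring that holds C5 and C2. C5 carries the methylene carbon C8, and C8 is bonded to the ethoxy oxygen O1. The product `CC[O:1][CH:5]1C[CH2:2][CH2:8]1` has a four-membered ring that holds C5, C2 and C8, and O1 is bonded to C5. Two bonds form and two break: C8-C2 forms, O1-C5 forms, C5-C2 breaks and O1-C8 breaks. Follow C2: it starts bonded to C5 and ends bonded to C8. Follow O1: it starts bonded to C8 and ends bonded to C5. The two atoms trade partners. The ethyl group on O1 and the unlabelled ring carbon take no part in the bonds that change. The reacting atoms form a ring of four atoms at the transition state.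

The forecaster pictured the oxygen moving one way and C2 moving the other. It reasoned that a cyclopropane traded for a cyclobutane should leave the two ends close in energy. The forecaster concluded that the transition state should sit near the middle of the path. It pictured a bridged, partly charge-separated arrangement, with the oxygen shared between two carbons and C2 shared likewise. The forecaster reasoned that the bent bonds of the ring and the oxygen lone pairs should help, yet that shifting two sigma bonds in a closed-shell neutral molecule should still carry a price in energy. The forecaster expected C5-C2 and O1-C8 to stretch beyond normal single-bond lengths without being severed. It reasoned that the oxygen bridge should be the tighter one, so O1-C8 should stay the shorter of the two.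

Now to the calculation, one item at a time. It locates the saddle point with a single imaginary frequency of 831i cm-1. In the ring bond the optimised structures give a C5-C2 distance of 1.51 Å at the reactant end of the path and then a C5-C2 distance of 1.92 Å at the transition state. The forecast of 2.00 Å for C5-C2 came out 0.08 Å too long, which counts as a hit. On the side of the ether oxygen, the same structures give an O1-C8 distance of 1.41 Å at the reactant end of the path and then an O1-C8 distance of 2.16 Å at the transition state. The forecast of 1.95 Å for O1-C8 came out 0.21 Å too short. The guess that O1-C8 would stay shorter than C5-C2 does not hold. The bonds still being made stand at a C8-C2 distance of 2.30 Å and an O1-C5 distance of 2.00 Å. Their end values are a C8-C2 distance of 1.55 Å at the product end of the path and an O1-C5 distance of 1.40 Å.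

Next, the energy. What follows is electronic energy at ωB97M-V/def2-TZVP on geometries from B3LYP-D3(BJ)/def2-SVP in the gas phase wherever nothing else is named, with each barrier counted from the minimum at the reactant end of the path. For the balance of the whole step, the calculation gives a reaction energy of -3.5 kcal/mol in electronic energy between the minima at the two ends of the path at ωB97M-V/def2-TZVP//B3LYP-D3(BJ)/def2-SVP in the gas phase. The climb itself comes out as a barrier of 93.6 kcal/mol in electronic energy above the minimum at the reactant end of the path at ωB97M-V/def2-TZVP//B3LYP-D3(BJ)/def2-SVP in the gas phase. The blind forecast of 58.0 kcal/mol for the barrier in electronic energy above the minimum at the reactant end of the path at ωB97M-V/def2-TZVP//B3LYP-D3(BJ)/def2-SVP in the gas phase came out 35.6 kcal/mol too low.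

That leaves the look of the transition state, and for it we ask how far each bond has come. Bond orders are Wiberg bond orders in the IAO basis and charges are IAO charges, at B3LYP-D3(BJ)/def2-SVP. The ring bond has a bond order of 0.36 for C5-C2 at the transition state, and its oxygen counterpart has a bond order of 0.30 for O1-C8. The two new bonds have a bond order of 0.37 for C8-C2 and a bond order of 0.31 for O1-C5. C5-C2 stands at 64% of its change in bond order, and O1-C8 stands at 72% of its change in bond order. C8-C2 stands at 36% of its change in bond order, and O1-C5 stands at 29% of its change in bond order. At the transition state, O1-C5 is less advanced than O1-C8, and at the transition state, C5-C2 is further along than C8-C2. On average the four forming and breaking bonds stand at 50% of their change in bond order at the transition state. The blind forecast that the transition state would be central holds: this is a central transition state.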